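I begin with the drawing and nothing else. The starting molecule is `CC(=O)OC=C(C)C`, and with labels it reads `C[C:6]([O:4][CH:2]=[C:3](C)C)=[O:7]`. I read it from the left. A methyl group sits on C6. C6 is a carbonyl carbon, double-bonded to O7. The third bond of C6 is to O4, the single-bonded oxygen of the ester group. O4 bridges to C2, a carbon that bears one hydrogen. C2 is double-bonded to C3, and C3 bears two methyl groups. There is no ring anywhere. In words: an acetyl group on the oxygen of an alkene. I note one thing about the connectivity. C6, O4, C2 and C3 stand in a row, each bonded to the next.

The labels are carried from one step into the next, so that an atom has one label throughout. Where a molecule has several like atoms, which of them gets the label is our convention, no finding. From the first structure to the last, by the labels: C6-C3 and C2-O7 are there at the end and were not at the start; C6-O4 and C3-C2 were there at the start and are not at the end.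

That is the ledger. What do I not know? Which molecule stands between the two steps? How high is each barrier? How far has each changing bond come at its saddle point?

I take the first step whole. In step 1 C6-C3 forms and C6-O4 breaks. I set the two drawings side by side. In the reactant the acetyl carbon C6 is on O4. In the product it is on C3. That gives `CC(=O)C(C)(C)C=O`, with labels `C[C:6](=[O:7])[C:3](C)(C)[CH:2]=[O:4]`. I read off what has changed. C3 has four carbon neighbours: two methyl groups, C6 and C2. O4 has one neighbour, C2. C3-C2 drops to a single bond. C2-O4 rises to a double bond. C2 keeps its hydrogen, which makes it an aldehyde carbon. C6 keeps its methyl group and its double bond to O7, a ketone. I have a ketone and an aldehyde on one quaternary carbon. At the saddle point the reacting atoms C6, O4, C2 and C3 form a ring of four atoms.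

Now I need energies, and I need to know what they mean.

A barrier counts from the molecule before its step, optimised on its own, and stands, like every energy here, at B3LYP-D3/TZVP in the gas phase; all are electronic energies, without zero-point or thermal corrections. The energies are the RGD1 data set's own, at B3LYP-D3/TZVP; the set tied each saddle point to its reaction by a trained classifier and reports no path followed from any of them at a DFT level; bond orders and charges are ours, at B3LYP-D3(BJ)/def2-SVP on its geometries. The data set lists step 1 in the opposite direction: there the side told here as the reactant is listed as the product, and the barrier told here is counted from the data set's own energies of the saddle point and of that side.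

For this acetyl shift the calculation finds a barrier of 54.2 kcal/mol for step 1. Beside it stands a reaction energy of 5.1 kcal/mol for step 1. What does the ring of four look like? The optimised saddle point has C6-O4 at 1.82 Å and C6-C3 at 2.14 Å at the saddle point of step 1. For bond orders I need a definition: the charges are IAO charges and the bond orders are of Wiberg's kind, in the IAO basis, at B3LYP-D3(BJ)/def2-SVP on the data set's geometries. The breaking bond and the forming bond show a C6-O4 bond order of 0.46 at the saddle point of step 1 and a C6-C3 bond order of 0.35. The two bonds that swap their drawn order show a C3-C2 bond order of 1.33 and a C2-O4 bond order of 1.41.

I commit to that and turn to the second step. Its reactant is `C[C:6](=[O:7])[C:3](C)(C)[CH:2]=[O:4]`. I look for a row of four atoms in it. O7 is on C6, C6 is on C3, C3 is on C2. In step 2 C2-O7 forms and C3-C2 breaks. This time the formyl group changes its place. In the reactant C2 is on C3. In the product C2 is on O7. That gives `CC(C)=C(C)OC=O`, with labels `C[C:6]([O:7][CH:2]=[O:4])=[C:3](C)C`. I read it off. O7 is a single-bonded oxygen between C6 and C2. C2 keeps its hydrogen and its double bond to O4, a formate ester. C3-C6 rises to a double bond. C6-O7 drops to a single bond. C3 has three neighbours: two methyl groups and C6. The alkene bears three methyl groups and the ester oxygen. At the saddle point the reacting atoms O7, C6, C3 and C2 form a ring of four atoms.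

How high is this one? The computed climb is a barrier of 49.9 kcal/mol for step 2. In the other direction there is a reverse barrier of 48.6 kcal/mol for step 2. The two sides stand apart by a reaction energy of 1.4 kcal/mol for step 2. The geometry there shows C2-O7 at 1.86 Å and C3-C2 at 2.15 Å at the saddle point of step 2. The forming bond and the breaking bond have a C2-O7 bond order of 0.40 and a C3-C2 bond order of 0.30. The other two ring bonds have a C3-C6 bond order of 1.31 and a C6-O7 bond order of 1.21.

The third structure is reached. Now the whole.

This chain is our joining of separate entries of the data set: one entry's product is the next entry's reactant, and its energies in the two entries agree within 0.05 kcal/mol. Whether a molecule would take this road is not something that the numbers say.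

One height to begin with: the saddle point of step 1 lying 54.2 kcal/mol above the starting molecule. Two measures stand side by side: the largest barrier is step 1's, 54.2 kcal/mol; the largest rise, 55.0 kcal/mol, runs from the starting molecule to step 2's saddle point: judged by electronic energy, no step of this chain is called the slowest. The rise, said alone: the largest rise from a point of this chain to a later saddle point is 55.0 kcal/mol, from the starting molecule to the saddle point of step 2. Where that number comes from: step 2's barrier, 49.9 kcal/mol, is counted from the product of step 1, which lies 5.1 kcal/mol above the starting molecule: so the saddle point of step 2 lies 55.0 kcal/mol above the starting molecule. At the top: the highest point of this chain is the saddle point of step 2, 55.0 kcal/mol above the starting molecule. From the molecule in the middle, which direction costs what? The way on from the product of step 1, 49.9 kcal/mol to get over step 2's saddle point, is higher than the way back, 49.1 kcal/mol to get over step 1's. And the far side: this chain ends 6.5 kcal/mol above the starting molecule.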